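I take the drawing as it stands: `O=c1o[cH:7][cH:5][cH:9][cH:4]1.Br[CH:6]=[CH2:8]>>O=C1O[C@@H:7]2[CH:5]=[CH:9][C@H:4]1[C@@H:6](Br)[CH2:8]2`. The forecaster thought first that the ring on the left would act as a four-carbon unit with its ends at C7 and C4. As drawn, from left to right, this step is a Diels-Alder reaction of a 2-pyrone with an alkene. Partner A is `O=c1[cH:4][cH:9][cH:5][cH:7]o1`, which bears C4, C5, C7 and C9, and partner B is `[CH2:8]=[CH:6]Br`, which bears C6 and C8.

I read the drawing for myself before going on. Two bonds must form: C4-C6 and C7-C8. C6-C8 drops to a single bond. C4-C9 and C5-C7 drop to single bonds as well. C9-C5 rises to a double bond. C7 carries the ring oxygen. C4 sits beside the carbonyl carbon. C6 carries the bromine, and C8 is a methylene end. That settles my map of the atoms.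

Now the forecaster's path from these structures. The forecaster reasoned, mistakenly, that the ring oxygen would push electron density onto C7 and make it the nucleophilic end; the oxygen in fact makes the far end, C4, the nucleophilic one. It reasoned, also mistakenly, that the carbonyl next to C4 would make that end the poorer donor; the poorer donor end is in fact C7. It expected the bromine on C6 to leave C8 as the better accepting carbon. The forecaster concluded from its premises that joining C7 to C8 and C4 to C6 would pair the two most reactive ends. It expected C7-C8 to be the shorter forming bond at the saddle point and C4-C6 to be the longer one. It expected the transition state to be central on the path.

The height came next in its reasoning. The forecaster reasoned that the ring would have to give up some stabilization. It judged partner B to be only a weakly activated partner. The barrier should then be set by the cost of distorting both partners and by how well their frontier orbitals match. It guessed one figure for the barrier and one figure for each forming bond.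

I go to the saddle point now, and I take the distances before anything else. I start at the carbonyl side of the ring. The optimised structure has C4-C6 measuring 2.30 Å at the transition state. The forecast of 2.38 Å for C4-C6 is 0.08 Å longer than the calculated value and counts as a hit.

Next comes the side of the ring oxygen. Here the calculation has C7-C8 measuring 2.10 Å. The forecast of 2.12 Å for C7-C8 is 0.02 Å longer than the calculated value and counts as a hit.

For scale, the path finishes with C4-C6 measuring 1.55 Å at the product end of the path and C7-C8 measuring 1.54 Å.

A distance is only a distance. I want to know how much bonding exists at that point, so I turn to the bond orders. The charges are IAO charges and the bond orders are of Wiberg's kind, in the IAO basis, at B3LYP-D3(BJ)/def2-SVP. The two new contacts show a C4-C6 bond order of 0.34 at the transition state and a C7-C8 bond order of 0.44. Inside the ring of partner A I find a C9-C5 bond order of 1.49, a C4-C9 bond order of 1.37 and a C5-C7 bond order of 1.32. Partner B shows a C6-C8 bond order of 1.48.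

How far has each new bond come? C4-C6 has made 35% of its change in bond order, and C7-C8 has made 45% of its change in bond order. The two forming bonds have made 40% of their change in bond order on average. The pair comes with a synchronicity of 0.88 at the transition state. The blind forecast that the transition state would be central does not hold: this is an early transition state.

What about charge between the two molecules? The calculation assigns a net charge of -0.01 e on partner A at the transition state and a net charge of 0.01 e on partner B at the transition state.

Now the cost, which I have kept for the end. The level is ωB97M-V/def2-TZVP//B3LYP-D3(BJ)/def2-SVP in the gas phase, the energies are given in electronic energy and a barrier is counted from the separated molecules, unless something else is named. I begin with the bending of each molecule. Partner A takes 22.2 kcal/mol of electronic energy to distort partner A into its transition-state shape at B3LYP-D3(BJ)/def2-SVP in the gas phase. Partner B takes 12.3 kcal/mol of electronic energy to distort partner B into its transition-state shape at B3LYP-D3(BJ)/def2-SVP in the gas phase. Once the two bent molecules face each other, the calculation gives an electronic interaction energy of -17.4 kcal/mol between the two distorted partners at the transition state at B3LYP-D3(BJ)/def2-SVP in the gas phase.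

Then I look across the whole step. Between the two sides stands a reaction energy of -31.9 kcal/mol in electronic energy between the separate, relaxed molecules of the two sides at ωB97M-V/def2-TZVP//B3LYP-D3(BJ)/def2-SVP in the gas phase.

Two barriers remain for me to read. The geometry's own method gives a 17.2 kcal/mol barrier in electronic energy above the separated molecules at B3LYP-D3(BJ)/def2-SVP in the gas phase. The last figure is a 21.2 kcal/mol barrier in electronic energy above the separated molecules at ωB97M-V/def2-TZVP//B3LYP-D3(BJ)/def2-SVP in the gas phase. The blind forecast of 27.0 kcal/mol for the barrier in electronic energy above the separated molecules at ωB97M-V/def2-TZVP//B3LYP-D3(BJ)/def2-SVP in the gas phase lies 5.8 kcal/mol over the calculated value.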